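What sits around the reacting atoms? In `CN(C)[C:9]([O:7][C@@H:5](C(F)F)[CH:3]=[CH2:2])=[CH2:8]` the ether oxygen O7 links two unsaturated parts. On one side stands C5, which bears a difluoromethyl group and the vinyl unit made of C3 and C2. On the other side stands C9, which carries a dimethylamino group and the terminal methylene C8.

Which bonds must change to reach `CN(C)[C:9](=[O:7])[CH2:8][CH2:2]/[CH:3]=[CH:5]/C(F)F`? C8-C2 forms and O7-C5 breaks. C9-O7 rises to a double bond, and so does C5-C3. C8-C9 drops to a single bond, as does C3-C2. The reacting atoms form a ring of six at the transition state, in a chair shape.

How high would one set the climb from the structures alone? The forecaster reasoned that the lone pair of the dimethylamino group would feed into the C8-C9 double bond and ease the departure of O7 from C5. It thought that this should bring the barrier distinctly under that of a simple allyl vinyl ether. The difluoromethyl group on C5 was expected to add a small amount by opposing positive charge there.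

And the driving force? The forecaster argued that a weak carbon-oxygen single bond and a carbon-carbon pi bond would be traded for an amide carbonyl and a new carbon-carbon sigma bond. It expected a strongly negative reaction energy.

Before any energy, the convention: the level is ωB97M-V/def2-TZVP//B3LYP-D3(BJ)/def2-SVP in the gas phase and the energies are given in electronic energy, unless something else is named; a barrier is counted from the reactant at its lowest located minimum.

What does the saddle point cost? Counted in this way, the step has a 24.1 kcal/mol barrier in electronic energy above the reactant at its lowest located minimum at ωB97M-V/def2-TZVP//B3LYP-D3(BJ)/def2-SVP in the gas phase. The blind forecast of 25.0 kcal/mol for the barrier in electronic energy above the reactant at its lowest located minimum at ωB97M-V/def2-TZVP//B3LYP-D3(BJ)/def2-SVP in the gas phase was 0.9 kcal/mol too high, which counts as a hit.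

What comes of another starting point? Taken from the end of the path itself, the calculation finds a 24.1 kcal/mol barrier in electronic energy above the minimum at the reactant end of the path at ωB97M-V/def2-TZVP//B3LYP-D3(BJ)/def2-SVP in the gas phase.

Where does the product lie? The two sides are separated by a reaction energy in electronic energy between the separate, relaxed molecules of the two sides at ωB97M-V/def2-TZVP//B3LYP-D3(BJ)/def2-SVP in the gas phase that comes to -35.4 kcal/mol. As to this energy, the blind forecast of -22.0 kcal/mol for the reaction energy in electronic energy between the separate, relaxed molecules of the two sides at ωB97M-V/def2-TZVP//B3LYP-D3(BJ)/def2-SVP in the gas phase was 13.4 kcal/mol too high.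

What do other levels give on the same geometries? Side by side, the barrier in electronic energy above the reactant at its lowest located minimum in the gas phase, always with the saddle point and the minima on both sides as optimised at B3LYP-D3(BJ)/def2-SVP, comes to 19.1 kcal/mol at B3LYP-D3(BJ)/def2-SVP, 18.4 kcal/mol at B3LYP-D3(BJ)/def2-TZVP, 23.7 kcal/mol at M06-2X/6-311+G(d,p) and 24.1 kcal/mol at ωB97M-V/def2-TZVP. For the wider basis, set against B3LYP-D3(BJ)/def2-SVP, B3LYP-D3(BJ)/def2-TZVP//B3LYP-D3(BJ)/def2-SVP moves the barrier, counted from the reactant at its lowest located minimum, by 0.8 kcal/mol, which counts as about the same, both in electronic energy in the gas phase. With the other functional, set against B3LYP-D3(BJ)/def2-SVP, M06-2X/6-311+G(d,p)//B3LYP-D3(BJ)/def2-SVP raises the barrier, counted from the reactant at its lowest located minimum, by 4.6 kcal/mol, both in electronic energy in the gas phase.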